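Read off `[CH:4]#[N+:1][NH-:8].CC(=O)N(C)[C:6](C)=[CH2:9]>>CC(=O)N(C)[C@@:6]1(C)[NH:8][N:1]=[CH:4][CH2:9]1`, the bonds to make are C4-C9 and N8-C6, and the bonds to take down in order are C4-N1 and C9-C6. The step drawn here, read from left to right, is a 1,3-dipolar cycloaddition of a nitrile imine to an alkene.

The nitrile imine is `[CH:4]#[N+:1][NH-:8]`, a chain of three heavy atoms: C4, N1, N8. C4 carries one hydrogen and a triple bond to N1. N1 carries the formal plus charge and has nothing beyond its two neighbours. N8 carries one hydrogen and the formal minus charge, and it is joined to N1 by a single bond. Both ends of this molecule bear hydrogen alone, with no substituent.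

The alkene is `CC(=O)N(C)[C:6](C)=[CH2:9]`, an enamide. Its double bond runs between C6 and C9. C9 is a bare methylene end with two hydrogens. C6 is the substituted end: it bears a methyl group and the amide nitrogen, and that nitrogen in turn bears a methyl group and an acetyl group. The two alkene carbons differ, the two ends of the nitrile imine differ, and the drawing pairs them in one particular way: the carbon end C4 with the methylene end C9, the nitrogen end N8 with the substituted carbon C6.

In the product, C4-C9 and N8-C6 close a five-membered ring of C6, N8, N1, C4 and C9. C4-N1, triple as drawn in the nitrile imine, is a double bond there, and C9-C6 drops to a single bond. C6 is now a stereocentre bearing its methyl group, the amide nitrogen, N8 and C9, and the formal charges are gone.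

The geometries come from B3LYP-D3(BJ)/def2-SVP; the barriers, electronic energies in the gas phase, count from the separated molecules. Between B3LYP-D3(BJ)/def2-SVP and ωB97M-V/def2-TZVP this step's barrier moves by +4.4 kcal/mol: from 6.0 kcal/mol to 10.4 kcal/mol. In its class, 173 steps computed alike, the same change comes to +3.7 kcal/mol in the median and to between +3.0 kcal/mol and +5.3 kcal/mol in eight of ten: this step lies inside that span. The barrier at B3LYP-D3(BJ)/def2-SVP with the class's median added came within 1.6 kcal/mol of the barrier at ωB97M-V/def2-TZVP in eight of ten or more of these steps: allow for as much on a next step of the class. On this step itself 6.0 kcal/mol with the median added gives 9.7 kcal/mol, 0.7 kcal/mol from the 10.4 kcal/mol at ωB97M-V/def2-TZVP: within that allowance.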